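In `C[C:10](=[O:8])[CH:2]=[C:6]=[O:7]` the carbonyl carbon C10 carries a methyl group and the oxygen O8, and its other neighbour C2, which bears a single hydrogen, is double-bonded to the ketene carbon C6, whose oxygen is O7. In `CO[C:9]#[C:1]C` the alkyne carbon C9 carries a methoxy group and the alkyne carbon C1 carries a methyl group, so each end of the triple bond has one substituent. The chain O8, C10, C2, C6 has a double bond at each end, and its end atoms are O8 and C6. The product as drawn is `CO[c:9]1[o:8][c:10](C)[cH:2][c:6](=[O:7])[c:1]1C`. Its ring has six members, five carbons and one oxygen. Reading the labels round that ring gives C9, O8, C10, C2, C6, C1, so the four atoms of the chain and the two alkyne carbons are joined end to end. O8-C9 forms and C6-C1 forms, two new bonds in all. The methoxy-bearing carbon C9 thus bonds to the oxygen end of the chain, and the methyl-bearing carbon C1 bonds to the ketene end. Inside the ring the drawn bonds shift as well: O8-C10 drops to a single bond, C10-C2 rises to a double bond, C2-C6 drops to a single bond, and C9-C1 drops to a double bond. Energies are electronic, at B3LYP-D3(BJ)/def2-SVP; the barrier is counted from the complex of the two partners; each number in a solvent rests on single points at the gas-phase geometries and is set against the gas phase; 0.5 kcal/mol or less counts as about the same. For this step the calculation gives a barrier of 10.2 kcal/mol in the gas phase. In the product C9 is bonded to two oxygens, the methoxy oxygen and the ring oxygen O8. For acetonitrile, the conductor-like model raises the barrier by 1.1 kcal/mol; SMD raises it by 1.2 kcal/mol. C1 carries its methyl group on both sides of the reaction. For toluene, the conductor-like model raises the barrier by 0.5 kcal/mol; SMD raises it by 0.2 kcal/mol: both count as about the same as in the gas phase. C2 bears its single hydrogen on both sides of the reaction. Acetonitrile leaves the barrier 0.6 kcal/mol above where toluene leaves it, both in the conductor-like model. The charges are IAO charges. The labelled atoms are the alkyne carbons C1 and C9 and the ketene atoms C2, C6, O7, O8 and C10; at them O8-C9 and C6-C1 form, O8-C10 and C2-C6 drop to single bonds, C10-C2 rises to a double bond, C9-C1 drops to a double bond, and C6-O7 is drawn double on both sides. At the transition state the labelled atoms bear 0.13 e more charge, signs aside, than at the reactant end of the path. Of every 100 steps computed alike whose labelled atoms bear over 0.10 e more charge, signs aside, at the transition state, acetonitrile in the conductor-like model lowers the barrier in 62, leaves it about the same in 21 and raises it in 17: this step is one of the 17 with the higher barrier; in SMD acetonitrile raises this step's barrier.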